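What could the forecaster see? It saw the structures, the bonds that change, the level and the medium. It saw no number from the calculation. The reaction as drawn is `c1c(C(c2ccc(cc2)Cl)=O)c([C@](OCC(F)(F)F)([NH+:6]2CCCC2)[O-:8])[nH]c(c1C#N)=O.c1c[nH:4][c:9](cc1)=[O:10]>>Clc1ccc(C(=O)c2cc(c([nH]c2[C@]([OH:8])(OCC(F)(F)F)[N:6]2CCCC2)=O)C#N)cc1.[OH:10][c:9]1[n:4]cccc1`. In the substrate one carbon bears O8 with a negative charge and N6 with a positive charge. In the pyridone N4 bears H4 and C9 bears O10. Two bonds form, O8-H4 and H6-O10, and two bonds break, N6-H6 and N4-H4. As drawn, the step is a proton relay through 2-pyridone which converts a zwitterionic tetrahedral adduct into the neutral form.

What has to be known? Two things: how high the barrier is, and what the changing bonds to hydrogen measure at the transition state. The forecaster reasoned that neutralising the adjacent charges on O8 and N6 in the gas phase should provide a strong driving force. It thought the main cost would be the stretching of N4-H4. It expected the collapse of the charges to pay that cost back. The forecaster judged the alkoxide to be the strongest base present. It thought the neutral pyridone carbonyl would be only a weak base until N4 began to lose H4. It expected N4-H4 to be clearly stretched at the saddle point, with H4 approaching O8. It expected H6 to remain mainly on N6 and to be drawn toward O10 by the charge developing on the pyridone.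

What stands behind the numbers that answer this? The neural network potential OrbMol v2 produced the energies and coordinates. For all that comes next, energies are gas-phase electronic energy, measured from the starting minimum; at the start of the path the molecules lie together as one complex.

How do the two sides compare? The computation returns a -0.9 kcal/mol reaction energy from one end of the path to the other, with the products together as one complex. At this level, the driving force from the starting complex to the product complex is weaker than the forecaster expected. And how high is the climb between them? The step has a 6.1 kcal/mol barrier, and the blind guess of 3.0 kcal/mol for the barrier came out 3.1 kcal/mol too low. Only one starting arrangement and conformer of the partners was followed.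

The geometry needs a measure beside the lengths. GFN2-xTB supplied the bond orders, of Wiberg's kind. Take the substrate's side of the relay. At N6 the optimised structures have N6-H6 measuring 1.05 Å at the reactant end and N6-H6 measuring 1.13 Å at the transition state. The bond orders of the two bonds on this side are N6-H6 with a bond order of 0.63 and O8-H4 with a bond order of 0.50. For O8 the computed structures show O8-H4 at 1.15 Å at the transition state and O8-H4 measuring 1.00 Å at the product end of the path.

That leaves the pyridone, where O10-C9 has to be asked about too. Its saddle point shows O10-C9 with a bond order of 1.35 in the transition state, N4-H4 with a bond order of 0.36 and H6-O10 with a bond order of 0.25.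

How long are the two bonds at the pyridone? For the one at N4, the computation finds N4-H4 at 1.04 Å in the path's first minimum and N4-H4 measuring 1.35 Å in the transition state. The forecast of 1.25 Å for N4-H4 lay 0.10 Å too short. At O10 the figures are H6-O10 measuring 1.00 Å in the path's last minimum and H6-O10 measuring 1.41 Å at the saddle. On this distance, the guess of 1.40 Å for H6-O10 ended up 0.01 Å too short. The potential stands in for ωB97M-V in def2-TZVPD. One shift fitted to DFT on similar steps lowered the energy of the saddle point by three tenths of a kcal/mol. Zero-point energy is missing from the electronic energies, and a hydrogen moves in this step.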